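In `C[CH:1]=[N+:6]=[N-:7]` the carbon C1 carries a methyl group and a hydrogen and is followed by the two nitrogens N6 and N7, with the formal negative charge drawn on N7. In `C[C:3](C)=[CH:2]C=O` the carbon C2 bears the aldehyde group and a hydrogen, and C3 bears two methyl groups. The new bonds are C1-C2 and N7-C3. The product `C[C@@H:1]1[N:6]=[N:7][C:3](C)(C)[C@@H:2]1C=O` is therefore a ring made of C1, N6, N7, C3 and C2, in which C3 has four carbon or nitrogen neighbours and the aldehyde stays on C2. At the saddle point the reacting atoms form a ring of five atoms, and the aldehyde's carbonyl group is s-trans to the reacting C2-C3 double bond.

The forecaster reasoned that the aldehyde group would make C3 the natural partner of C1. It reasoned that the pairing drawn here works against that polarisation and should cost extra energy. The forecaster thought that the two methyl groups on C3 would leave room for the nitrogen end only. A barrier above that of an electronically well-paired addition was therefore expected. For the reaction energy the forecaster argued that exchanging two pi bonds for two sigma bonds should release much energy. It thought that the quaternary carbon, the neighbouring substituents and the lost conjugation of the enal would take some of that back.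

For the energies a convention is needed: what follows is electronic energy at ωB97M-V/def2-TZVP on geometries from B3LYP-D3(BJ)/def2-SVP in the gas phase wherever nothing else is named, with each barrier counted from the separated molecules. In that convention the calculation finds an 11.9 kcal/mol barrier in electronic energy above the separated molecules at ωB97M-V/def2-TZVP//B3LYP-D3(BJ)/def2-SVP in the gas phase. The blind forecast of 18.0 kcal/mol for the barrier in electronic energy above the separated molecules at ωB97M-V/def2-TZVP//B3LYP-D3(BJ)/def2-SVP in the gas phase lies 6.1 kcal/mol over the calculated value. The product side is described by a reaction energy in electronic energy between the separate, relaxed molecules of the two sides at ωB97M-V/def2-TZVP//B3LYP-D3(BJ)/def2-SVP in the gas phase that comes to -37.6 kcal/mol. As to that quantity, the blind forecast of -30.0 kcal/mol for the reaction energy in electronic energy between the separate, relaxed molecules of the two sides at ωB97M-V/def2-TZVP//B3LYP-D3(BJ)/def2-SVP in the gas phase lies 7.6 kcal/mol over the calculated value.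

The same saddle point carries other numbers as well. With the other starting point of the count the computed result is a 17.7 kcal/mol barrier in electronic energy above the complex of the two partners at ωB97M-V/def2-TZVP//B3LYP-D3(BJ)/def2-SVP in the gas phase. At the level of the geometries, counted from the complex of the two partners the barrier in electronic energy at B3LYP-D3(BJ)/def2-SVP in the gas phase is 6.5 kcal/mol higher than counted from the separated molecules. One caution: in a basis of this size each partner borrows the other's basis functions once the two are close, which lowers the complex and the transition state by a few kcal/mol against the separated molecules (basis-set superposition).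

The level of theory is the remaining variable: keeping the structures of the saddle point and of the minima on both sides as B3LYP-D3(BJ)/def2-SVP gave them, the barrier in electronic energy above the separated molecules in the gas phase is 9.8 kcal/mol at B3LYP-D3(BJ)/def2-SVP, 17.0 kcal/mol at B3LYP/6-31G(d), 12.1 kcal/mol at ωB97X-D/6-311+G(d,p), 14.4 kcal/mol at ωB97X-D/def2-TZVP and 11.9 kcal/mol at ωB97M-V/def2-TZVP. Against the geometry's own level, going from B3LYP-D3(BJ)/def2-SVP to B3LYP/6-31G(d)//B3LYP-D3(BJ)/def2-SVP, in electronic energy in the gas phase, raises the barrier, counted from the separated molecules, by 7.2 kcal/mol. Likewise, going from B3LYP-D3(BJ)/def2-SVP to ωB97X-D/6-311+G(d,p)//B3LYP-D3(BJ)/def2-SVP, in electronic energy in the gas phase, raises the barrier, counted from the separated molecules, by 2.3 kcal/mol. Finally, going from B3LYP-D3(BJ)/def2-SVP to ωB97X-D/def2-TZVP//B3LYP-D3(BJ)/def2-SVP, in electronic energy in the gas phase, raises the barrier, counted from the separated molecules, by 4.7 kcal/mol.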